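Let us write the step on the board and read it from left to right: `C1C[C@@H](CN1C(=O)c1c(c(c(CCCC)nc1O)N1[c:1]2[cH:4][cH:7]ccc2CCC1)O)c1ccccc1.[CH3:8]>>c1(c(c(O)nc(c1N1[C:1]2=C(C=C[CH:7][C@@H:4]2[CH3:8])CCC1)CCCC)C(=O)N1CC[C@H](c2ccccc2)C1)O`.

The forecaster thought that only the approach of a small, reactive radical was involved. It reasoned from a plain benzene ring as the yardstick for the barrier. The forecaster reasoned that the spin in the developing radical would spread onto C7 and C1. It expected the lone pair of the nitrogen on C1 to help stabilize that spin and to lower the barrier slightly. The forecaster assumed that the pyridine-type ring on that nitrogen would twist out of plane and limit the lone pair's overlap with the arene. It also expected that ring to shield C4 partly on one face, with the methyl radical coming in from the more open face. The forecaster judged the methyl radical to be nearly neutral in polarity, so it expected the ring to gain little from polar effects. It reasoned that dispersion attraction to this large molecule should shave a little more from the barrier. The forecaster concluded that these effects should balance to a barrier slightly below that of benzene. One would expect the forming bond to stay long at the transition state.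

The drawing shows an addition of a small carbon radical to a ring carbon of a six-membered aromatic ring.

A neural network potential named OrbMol v2 produced both energies and geometries.

For the energies, barriers count from the isolated molecules, in gas-phase electronic energy.

So how high is this step? We get a barrier that comes to 7.8 kcal/mol. The path was followed from a single initial conformer.

The blind guess of 7.5 kcal/mol for the barrier lies 0.3 kcal/mol under the calculated value.

Comparing the two sides of the equation, we write down a reaction energy of -18.6 kcal/mol between the separated, relaxed molecules of the two sides.

Now the geometry, and we begin with what the drawings tell us. C8 is the methyl carbon, and C4 is a ring carbon bonded to C7 and to C1. C1 carries the nitrogen of the fused ring. In the product, C4 bears the methyl group and one hydrogen, and C7-C4 and C4-C1 are drawn as single bonds.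

Let us put the pictures side by side. The reactant ring has C7-C4 measuring 1.39 Å in the path's first minimum and C4-C1 measuring 1.40 Å at the path's start. In the product we read C7-C4 measuring 1.50 Å at the path's product end, C4-C1 measuring 1.51 Å at the path's product end and C4-C8 measuring 1.54 Å at the end of the path.

At the transition state, the two ring bonds appear as C7-C4 measuring 1.41 Å in the transition state and C4-C1 measuring 1.42 Å at the saddle point.

What remains is the forming bond, and this same picture has C4-C8 measuring 2.20 Å at the saddle point.

The guess of 2.30 Å for C4-C8 is 0.10 Å longer than the calculated value. The potential mimics ωB97M-V with def2-TZVPD. A correction fitted to DFT on like steps raised the energy of the separated reactants by four tenths of a kcal/mol.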